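You have two bonds to make in `C[C:5]#[N+:9][CH2-:1].C1CC1[N:2]=[CH2:6]>>C[C:5]1=[N:9][CH2:1][N:2](C2CC2)[CH2:6]1`: C5-C6 and C1-N2. The step drawn here, read from left to right, is a 1,3-dipolar cycloaddition of a nitrile ylide to an imine. What are you looking at on the left? One molecule is the nitrile ylide: C5 carries a methyl group and a triple bond to N9, N9 bears the formal positive charge, and C1, a methylene end on N9, bears the formal negative charge. The other is the imine, with a cyclopropyl group on N2 and a double bond from N2 to C6, a methylene carbon. What happens to that double bond? C6-N2 drops to a single bond. And what does the right side hold? A five-membered ring with no formal charges, in which C5 has a double bond to N9 and N2 bears three single bonds: to C1, to C6 and to the cyclopropyl group.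

Both barriers count from the separated molecules, at B3LYP-D3(BJ)/def2-SVP in the gas phase, with geometries and harmonic frequencies of that level; in this class two molecules meet at the saddle point. To the electronic barrier is added the change in zero-point energy, the energy that a molecule's vibrations keep even at absolute zero. This step's barrier goes from 5.0 kcal/mol in electronic energy to 6.5 kcal/mol with zero-point energy: by +1.5 kcal/mol. Among 30 steps of this class the correction runs from +1.3 kcal/mol to +2.0 kcal/mol in four cases of five, with +1.7 kcal/mol as its median; the step told here lies inside that range. The rule to carry over: electronic barrier plus 1.7 kcal/mol gives the barrier with zero-point energy, within 0.4 kcal/mol for at least four in five counted steps. For this step the sum is 6.7 kcal/mol, the computed barrier 6.5 kcal/mol: a gap of 0.2 kcal/mol, inside the margin.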